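`CC[S@:5]([CH2:2][CH3:9])=[N:6]C(C)=O`

The reacting ethyl group is joined to sulfur S5 through C2, and its end carbon C9 carries H9. A second ethyl group sits on S5 and stays there in the drawing. S5 also bears a double bond to N6, and N6 carries an acetyl group. The step as drawn is `CC[S@:5]([CH2:2][CH3:9])=[N:6]C(C)=O>>[CH2:9]=[CH2:2].CC[S:5][NH:6]C(C)=O`. As drawn, from left to right, this step is a syn elimination of a sulfilimine over five centres, the nitrogen taking the beta hydrogen, giving an alkene and a sulfenamide. In the drawing H9-N6 forms, H9-C9 breaks and C2-S5 breaks, while C9-C2 rises to a double bond and S5-N6 drops to a single bond.

From these structures N6 would be expected to act as an internal base toward H9. The forecaster judged that the acetyl group would moderate the basicity of N6. The forecaster reasoned that N6 would still take up a proton more readily than a sulfoxide oxygen, and that this would ease the step. The forecaster argued that the ordinary unactivated hydrogen on C9 would keep the barrier from being very low. The hydrogen transfer was expected to run ahead, so that H9-N6 would form before C2-S5 breaks. The forecaster concluded that partial progress in all the changes would put the transition state in the centre. The forecaster reasoned that coupled motions would give one stage with no intermediate.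

For the path itself, energies are given in electronic energy at B3LYP-D3(BJ)/def2-SVP in the gas phase and a barrier is counted from the minimum at the reactant end of the path, unless something else is named. For the bonds, bond orders are Wiberg bond orders in the IAO basis and charges are IAO charges. Along H9-N6, H9-C9 and C2-S5, at 27% of the stretch of the path in which the bonds change, the electronic energy at B3LYP-D3(BJ)/def2-SVP in the gas phase is 14.8 kcal/mol above the minimum at the reactant end of the path, with H9-N6 at 1.86 Å (bond order 0.09), H9-C9 at 1.12 Å (0.85), C2-S5 at 2.06 Å (0.80). Where does the transition state lie? The transition state comes at 56% of the stretch of the path in which the bonds change. The blind forecast that the transition state would be central holds: at the transition state the three forming and breaking bonds stand, on average, at 45% of their change in bond order; under 40% counts as early and over 60% as late, so it is central; the per cent of the stretch measures something else, the place on the way. How high does it lie? The calculation gives a 34.2 kcal/mol barrier at ωB97M-V/def2-TZVP//B3LYP-D3(BJ)/def2-SVP in the gas phase, in electronic energy, above the minimum at the reactant end of the path. The path itself has a 23.5 kcal/mol barrier at B3LYP-D3(BJ)/def2-SVP in the gas phase, in electronic energy, above the minimum at the reactant end of the path. The blind forecast of 26.0 kcal/mol for the barrier in electronic energy above the minimum at the reactant end of the path at B3LYP-D3(BJ)/def2-SVP in the gas phase turned out 2.5 kcal/mol too high.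

Do H9-C9 and H9-N6 change together or one after the other? Along the path H9-C9 and H9-N6 change together. For the pair H9-N6 and C2-S5, the blind forecast that H9-N6 would change before C2-S5 along the path stays open: the calculation does not settle it. The forecast that the path would run in one stage holds: the path runs in one stage.

Beyond the saddle point, on H9-N6, H9-C9 and C2-S5, at 76% of the stretch of the path in which the bonds change, the electronic energy at B3LYP-D3(BJ)/def2-SVP in the gas phase is 8.8 kcal/mol above the minimum at the reactant end of the path, with H9-N6 at 1.04 Å (bond order 0.80), H9-C9 at 1.82 Å (0.09), C2-S5 at 2.50 Å (0.18). At 76% of that stretch the path is not yet at its end: the energy there lies 15.5 kcal/mol above the minimum at the product end of the path. The step has a reaction energy of -6.7 kcal/mol at B3LYP-D3(BJ)/def2-SVP in the gas phase, in electronic energy, between the minima at the two ends of the path.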